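What could the forecaster see? I list it. It had the drawn structures, the bonds that change, the level and the medium. It had no number of the calculation. I begin where it began, with `N[C:5](=O)[CH2:2][C@H:6]1CO1>>C1O[C:6]1=[CH2:2].N[CH:5]=O`.

I read the drawing myself. The reactant is `N[C:5](=O)[CH2:2][C@H:6]1CO1`. C5 is the amide carbon. C2 is the methylene carbon next to it. C6 is the ring carbon of the three-membered ring, and it bears H6. Between reactant and products C5-C2 breaks. C6-H6 breaks. C5-H6 forms. C2-C6 rises to a double bond. The products are `[CH2:2]=[C:6]1CO1` and `N[CH:5]=O`. The reacting atoms H6, C6, C2 and C5 form a ring of four atoms.

Now the forecast. The forecaster reasoned that a four-membered arrangement would give the migrating hydrogen poor overlap. It expected such a shift to be much harder than a six-centre one. The forecaster thought the amide carbon would be a poor acceptor for the hydrogen. It expected no real help from the amino and carbonyl groups. The forecaster judged that an exocyclic double bond on a three-membered ring would make the product costly. From that it expected a very high barrier. The forecaster argued that a costly product should push the transition state toward the product side. It pictured the carbon-carbon bond as largely broken there, and it expected the hydrogen to have left its ring carbon only in part.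

I turn to the saddle point. I take geometry before energy. The calculation gives C5-H6 at 1.24 Å and C6-H6 at 1.79 Å and C5-C2 at 1.68 Å at the transition state. For reference, it gives C6-H6 measuring 1.09 Å in the reactant as the data set optimised it and C5-C2 measuring 1.53 Å. The mode at the saddle point has a single imaginary frequency of 954i cm-1.

I want bond orders next, and I fix what they mean: charges are IAO charges and bond orders are Wiberg bond orders in the IAO basis, at B3LYP-D3(BJ)/def2-SVP on the data set's geometries. On how far each bond has come: C6-H6 has made 82% of its change in bond order at the transition state, and C5-H6 has made 74% of its change in bond order. For the carbon-carbon bond, C5-C2 has made 23% of its change in bond order. I set the two breaking bonds side by side: the bond order of C6-H6 at the transition state, 0.17, is smaller than that of C5-C2, 0.74. As an average, the three forming and breaking bonds have made 60% of their change in bond order on average at the transition state. The calculation also gives a synchronicity of 0.69 at the transition state.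

Now I need energies, and a convention for them: what follows is electronic energy with zero-point energy at B97-D3/def2-mSVP in the gas phase wherever nothing else is named, with each barrier counted from the reactant as the data set optimised it. The energies at B97-D3/def2-mSVP are those of the data set of Grambow, Pattanaik and Green; the set checked that the motion of the imaginary mode fits the bonds that change and reports no path followed down from the saddle point; bond orders, charges and any energy named at B3LYP-D3(BJ)/def2-SVP are ours, on the data set's geometries. How high is the climb? The calculation gives a barrier of 89.8 kcal/mol in electronic energy with zero-point energy at B97-D3/def2-mSVP in the gas phase (above the reactant as the data set optimised it). Between the two sides it gives a reaction energy of 23.8 kcal/mol in electronic energy with zero-point energy at B97-D3/def2-mSVP in the gas phase (between the two sides as the data set optimised them). For the way back it gives a reverse barrier of 66.0 kcal/mol in electronic energy with zero-point energy at B97-D3/def2-mSVP in the gas phase (above the products as the data set optimised them together, as one complex).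

I go through the guesses one at a time. On the barrier: the blind forecast of 76.0 kcal/mol for the barrier in electronic energy with zero-point energy at B97-D3/def2-mSVP in the gas phase (above the reactant as the data set optimised it) came out 13.8 kcal/mol too low. On the look of the transition state: the blind forecast that the transition state would be late does not hold: this is a central transition state. On the bond from the ring carbon to the hydrogen: the blind forecast of 1.45 Å for C6-H6 at the transition state came out 0.34 Å too short. On the carbon-carbon bond: the forecast of 2.15 Å for C5-C2 came out 0.47 Å too long.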